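A: Look at what sits around the reacting atoms in `[C@H]1(C(C)(C)O)C[C:1](C(O1)=O)[C@@H]1C(OC(C1)=O)(C)C.S(=O)([CH:7]=[CH2:6])(=O)c1ccccc1>>C(C)(O)([C@@H]1OC(=O)[C@@:1]([C@@H]2C(OC(C2)=O)(C)C)([CH2:6][CH:7]S(=O)(c2ccccc2)=O)C1)C`. C1 is drawn as a carbon radical. It carries the lactone carbonyl of its own ring and a ring carbon of the second lactone, whose neighbour bears two methyl groups. C6 is the bare methylene end of the phenyl vinyl sulfone, and C7 holds the sulfonyl group.

B: Which bonds change?

A: C1-C6 forms, and C6-C7 becomes single. In the product the radical sits on C7. The drawing shows an addition of a carbon radical to an alkene with an acceptor group.

B: What would one expect of C1 as the attacking centre?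

A: The forecaster reasoned that delocalisation into the lactone carbonyl would make this radical less reactive than a simple tertiary one. It argued that the polar match with the alkene should be poor. It thought that the forming sigma bond would outweigh the lost pi bond.

B: What would that mean for the saddle point?

A: The forecaster expected an early saddle point with a long forming bond. It judged that the tighter arrangement there should add an entropy cost to the electronic barrier.

B: What does the optimised saddle point look like?

A: It shows C1-C6 of length 2.14 Å at the saddle point and C6-C7 at 1.36 Å in the transition structure. The forecast of 2.25 Å for C1-C6 proved 0.11 Å too long.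

B: And the alkene bond in the outer structures?

A: The computation returns C6-C7 of length 1.32 Å at the reactant end of the path and C6-C7 at 1.48 Å at the path's product end. Alongside stands C1-C6 at 1.56 Å at the product end of the path.

B: How high is the climb?

A: Gas-phase free energy (Grimme's treatment of low modes, 1 atm and 298 K) is meant, counted from the complex of the two partners. The neural network potential OrbMol v2 provided both energies and geometries. This step has a barrier of 13.6 kcal/mol. The blind guess of 12.0 kcal/mol for the barrier came out 1.6 kcal/mol too low. The start is one located arrangement of the partners, in one conformer, which need not be the lowest.

B: Where does the step finish?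

A: It comes out with a reaction energy of -3.1 kcal/mol, between the path's two minima. The potential approximates ωB97M-V with def2-TZVPD.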